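The forecaster thought first of a shift of a carboxyl group: it pictured the carboxyl carbon being handed from the hydroxylamine nitrogen to the central carbon of the cumulated unit beside it. The structures themselves can be set side by side. The reactant is `C[C:5]([N:4](O)[C:2](=O)O)=[C:8]=N`, the product `[H]/N=[C:8]([C:2](=O)O)\[C:5](C)=[N:4]\O`. In the reactant C2, which carries a carbonyl oxygen and a hydroxyl group, is bonded to N4; N4 also carries a hydroxyl group and is bonded to C5, and C5 bears a methyl group and a double bond to C8. In the product C2 stands on C8. Between the two pictures C2-N4 breaks and C2-C8 forms. The drawn C8-C5 bond drops to a single bond, and C5-N4 rises to a double bond. The four reacting atoms N4, C5, C8 and C2 make up a ring of four atoms at the saddle point.

The forecaster reasoned that the lone pair on the nitrogen would push toward the neighbouring carbon as the carboxyl carbon is released, and that the pi bond next to it would be spent on the new carbon-carbon bond. A small cyclic arrangement of this kind should be costly, the forecaster argued, and the electronic reorganisation was thought to receive only weak assistance. The forecaster judged that the hydroxyl group on nitrogen would help somewhat by supporting the developing oxime. The forecaster assumed that turning a high-energy cumulene into two conjugated double bonds would release energy, and it reasoned that this would pull the transition state toward the reactant. The forecaster concluded, however, that the tight ring would force the two partial bonds to a like extent, so it expected a central transition state. The forming bond was expected to be longer than a single bond. The breaking bond was expected to be stretched beyond its normal length but not severed.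

What does the saddle point look like? For the two distances the calculation gives C2-N4 at 1.59 Å and C2-C8 at 1.97 Å at the transition state. A word on definitions belongs here: bond orders are Wiberg bond orders in the IAO basis and charges are IAO charges, at B3LYP-D3(BJ)/def2-SVP on the data set's geometries. On this scale the calculation finds C2-N4 with a bond order of 0.73 at the transition state and C2-C8 with a bond order of 0.38. The two bonds that complete the ring appear as C8-C5 with a bond order of 1.34 and C5-N4 with a bond order of 1.34. On how far each of the two main bonds has come: C2-N4 has made 35% of its change in bond order, and C2-C8 has made 41% of its change in bond order. The calculation further indicates that on average the two forming and breaking bonds stand at 38% of their change in bond order. The charges at the migrating carbon and its two partners come out as C2 with a charge of 0.50 e, C8 with a charge of 0.08 e and N4 with a charge of 0.02 e.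

The question of height comes next, and it needs a convention: barriers are counted from the reactant as the data set optimised it on its own; unless something else is named they are given in electronic energy, in the gas phase, at B3LYP-D3/TZVP. Bond orders and charges are ours, at B3LYP-D3(BJ)/def2-SVP on the geometries of the RGD1 data set; the energies are that set's own, at B3LYP-D3/TZVP; the set assigned the saddle point to this reaction with a trained classifier, and it reports no path followed from it at a DFT level. The data set lists this step in the opposite direction: the side told here as the reactant is the one that it lists as the product, and the barrier told here is counted from the data set's own energies of the saddle point and of that side. For the shift of the carboxyl group the calculation gives a barrier in electronic energy at B3LYP-D3/TZVP in the gas phase (above the reactant as the data set optimised it on its own) that comes to 49.0 kcal/mol. Between the two sides it gives a reaction energy in electronic energy at B3LYP-D3/TZVP in the gas phase (between the molecules of the two sides, each as the data set optimised it on its own) that comes to -18.0 kcal/mol. For the way back the calculation gives a 67.0 kcal/mol reverse barrier in electronic energy at B3LYP-D3/TZVP in the gas phase (above the product as the data set optimised it on its own).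

The verdicts can now be taken item by item. On the barrier: the blind forecast of 38.0 kcal/mol for the barrier in electronic energy at B3LYP-D3/TZVP in the gas phase (above the reactant as the data set optimised it on its own) came out 11.0 kcal/mol too low. On the position of the saddle point: the blind forecast that the transition state would be central does not hold: the transition state is early. On the breaking bond: the blind forecast of 1.87 Å for C2-N4 at the transition state came out 0.28 Å too long. On the forming bond: the forecast of 2.05 Å for C2-C8 came out 0.08 Å too long, which counts as a hit.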